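In `FC(F)(F)[C:3]#[N+:7][O-:4].N#CC/[N:8]=[CH:2]/c1ccccc1>>N#CC[N:8]1[C:3](C(F)(F)F)=[N:7][O:4][C@@H:2]1c1ccccc1` two bonds have to be made, C3-N8 and O4-C2, and none is broken outright. The step drawn here, read from left to right, is a 1,3-dipolar cycloaddition of a nitrile oxide to an imine.

The nitrile oxide is a chain of three labelled atoms, C3, N7 and O4. C3 is joined to N7 by a triple bond and carries the trifluoromethyl group as its one other substituent. N7 bears a formal positive charge and O4 a formal negative charge. The link O4-N7 is drawn as a single bond on both sides of the arrow.

The imine supplies two labelled atoms, N8 and C2, joined by a double bond, with the cyanomethyl group and the phenyl ring drawn on opposite sides of it. N8 carries the cyanomethyl group, whose methylene carbon stands between N8 and the cyano group. C2 carries one hydrogen and the phenyl ring. This molecule bears no formal charge.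

The two molecules are joined at both ends of the nitrile oxide. C3-N8 forms between the carbon of the nitrile oxide and the nitrogen of the imine, and O4-C2 forms between the oxygen of the nitrile oxide and the carbon of the imine. C3-N7 drops to a double bond, and N8-C2 drops to a single bond. At the saddle point the reacting atoms form a ring of five atoms.

The product is uncharged and holds a new five-membered ring of N8, C3, N7, O4 and C2. In it C3 keeps the trifluoromethyl group, N8 keeps the cyanomethyl group, and C2 is a stereocentre bearing oxygen, nitrogen, hydrogen and the phenyl ring. The cyano group and the phenyl ring pass through unchanged.

B3LYP-D3(BJ)/def2-SVP for energies, geometries and harmonic frequencies alike, ideal gases at 298.15 K and 1 atm each; in this class two molecules meet at the saddle point, and barriers count from the separated molecules. Added here are the changes in zero-point energy and thermal enthalpy and the entropy term, which is minus the temperature times the change in entropy. 4.3 kcal/mol in electronic energy, 17.9 kcal/mol in free energy: a correction of +13.6 kcal/mol. Two molecules become one unit at the saddle point, so free motion turns into vibration: the entropy term alone comes to +13.4 kcal/mol. 57 reactions counted for the class: a median correction of +13.4 kcal/mol, four in five between +11.7 kcal/mol and +14.5 kcal/mol; here it lies inside that range. A margin of 1.7 kcal/mol around the electronic barrier plus 13.4 kcal/mol took in at least four in five of these reactions: keep it for a further reaction. For this reaction the sum is 17.7 kcal/mol, the computed barrier 17.9 kcal/mol: a gap of 0.2 kcal/mol, inside the margin.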